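How much does the barrier of this ring closure depend on the level of theory?

Let us start from the drawing: `F/[CH:2]=[CH:1]/CCC/[CH:7]=[C:9](\Cl)[CH:5]=[CH2:3]>>F[C@@H:2]1[CH2:3][CH:5]=[C:9](Cl)[C@@H:7]2CCC[C@H:1]21`. Fluorine sits on C2, at one end of a double bond, and C1 at the other end of that double bond carries a tether. The tether is a chain of three methylene groups, and it runs to C7. C7 is doubly bonded to C9, which bears chlorine. C9 is joined to C5, and C5 is doubly bonded to C3, a methylene end.

Which bonds must change? Two bonds form, C3-C2 and C7-C1. C3-C5, C9-C7 and C2-C1 each drop to a single bond, and C5-C9 rises to a double bond. The product carries a six-membered ring fused to a five-membered ring. The step drawn here, read from left to right, is an intramolecular Diels-Alder reaction.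

The saddle point of this step has a trans ring fusion. It and the minima on both sides were optimised at B3LYP-D3(BJ)/def2-SVP, and every other level is a single point on those geometries. Your question now splits into parts. At each other level, how far from the value at the geometry's own level does the barrier lie, and on which side? How high is the barrier at each level? And what is the reaction energy at each?

For the numbers, note that unless something else is named, barriers are counted from the reactant at its lowest located minimum and given in electronic energy, in the gas phase, at B3LYP-D3(BJ)/def2-SVP.

Three of the other levels keep the basis set of the geometry's own level, and we take these in turn. To begin, going from B3LYP-D3(BJ)/def2-SVP to B3LYP/def2-SVP//B3LYP-D3(BJ)/def2-SVP, in electronic energy in the gas phase, raises the barrier, counted from the reactant at its lowest located minimum, by 4.3 kcal/mol. Next, going from B3LYP-D3(BJ)/def2-SVP to PBE0-D3(BJ)/def2-SVP//B3LYP-D3(BJ)/def2-SVP, in electronic energy in the gas phase, lowers the barrier, counted from the reactant at its lowest located minimum, by 2.3 kcal/mol. For the third of them, going from B3LYP-D3(BJ)/def2-SVP to ωB97X-D/def2-SVP//B3LYP-D3(BJ)/def2-SVP, in electronic energy in the gas phase, raises the barrier, counted from the reactant at its lowest located minimum, by 3.1 kcal/mol. The fourth level has another basis set. Here, going from B3LYP-D3(BJ)/def2-SVP to M06-2X/6-311+G(d,p)//B3LYP-D3(BJ)/def2-SVP, in electronic energy in the gas phase, raises the barrier, counted from the reactant at its lowest located minimum, by 2.3 kcal/mol.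

With the shifts in hand, take the barriers themselves in the same order, starting from the geometry's own level. The starting value is a barrier of 28.3 kcal/mol at B3LYP-D3(BJ)/def2-SVP in the gas phase, in electronic energy, above the reactant at its lowest located minimum. Next comes a barrier of 32.6 kcal/mol at B3LYP/def2-SVP//B3LYP-D3(BJ)/def2-SVP in the gas phase, in electronic energy, above the reactant at its lowest located minimum. Then comes a barrier of 26.0 kcal/mol at PBE0-D3(BJ)/def2-SVP//B3LYP-D3(BJ)/def2-SVP in the gas phase, in electronic energy, above the reactant at its lowest located minimum. The third of the other levels has a barrier of 31.4 kcal/mol at ωB97X-D/def2-SVP//B3LYP-D3(BJ)/def2-SVP in the gas phase, in electronic energy, above the reactant at its lowest located minimum. The fourth has a barrier of 30.6 kcal/mol at M06-2X/6-311+G(d,p)//B3LYP-D3(BJ)/def2-SVP in the gas phase, in electronic energy, above the reactant at its lowest located minimum.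

Now the reaction energies, again in the same order. The starting value here is a reaction energy of -33.3 kcal/mol at B3LYP-D3(BJ)/def2-SVP in the gas phase, in electronic energy, between the reactant and the product, each at its lowest located minimum. Next comes a reaction energy of -30.8 kcal/mol at B3LYP/def2-SVP//B3LYP-D3(BJ)/def2-SVP in the gas phase, in electronic energy, between the reactant and the product, each at its lowest located minimum. Then comes a reaction energy of -43.4 kcal/mol at PBE0-D3(BJ)/def2-SVP//B3LYP-D3(BJ)/def2-SVP in the gas phase, in electronic energy, between the reactant and the product, each at its lowest located minimum. The third of the other levels has a reaction energy of -41.8 kcal/mol at ωB97X-D/def2-SVP//B3LYP-D3(BJ)/def2-SVP in the gas phase, in electronic energy, between the reactant and the product, each at its lowest located minimum. The fourth has a reaction energy of -36.7 kcal/mol at M06-2X/6-311+G(d,p)//B3LYP-D3(BJ)/def2-SVP in the gas phase, in electronic energy, between the reactant and the product, each at its lowest located minimum.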